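The groups at the reacting atoms can be read straight off `C[S@:7]([CH2:9][C:3](c1cccc(C#N)c1)=[CH2:6])=[O:4]>>C[S:7][O:4][CH2:6][C:3](c1cccc(C#N)c1)=[CH2:9]`. The step drawn here, read from left to right, is a [2,3]-sigmatropic rearrangement of an allylic sulfoxide or selenoxide (the Mislow-Evans type). On the left, S7 carries a methyl group, the oxygen O4 and the methylene carbon C9, and it is a stereocentre as drawn. C9 is joined to C3, which bears a phenyl ring with a cyano group meta to the point of attachment and is double-bonded to the methylene end C6. C6 has two hydrogens and no other substituent. On the right, the sulfur holds the methyl group and O4 through single bonds, O4 is joined to C6, and the drawing marks no stereocentre at S7. The product is a sulfenate ester with a methylene end at C9. Between the two structures, the C6-O4 bond forms and the C9-S7 bond breaks. C3-C9 rises to a double bond, C6-C3 drops to a single bond, and S7-O4 drops to a single bond. The reacting atoms form a ring of five atoms at the saddle point. Barriers are heights above the reactant at its lowest located minimum; no structure was relaxed in a solvent model: each such model acts on the gas-phase geometries as they are; every barrier here is an electronic energy at B3LYP-D3(BJ)/def2-SVP. For this step the calculation gives a barrier of 11.8 kcal/mol in the gas phase and of 13.6 kcal/mol in a conductor-like polarizable continuum model of toluene; the shift with the change of medium is +1.8 kcal/mol. Among the steps counted for the class, 157 in all, the shifts centre on a median of +1.5 kcal/mol, with eight of ten inside +1.0 kcal/mol to +1.8 kcal/mol; this step belongs to those counted and lies at the upper edge of that span. Should a further step of the class come up, the barrier in the gas phase plus 1.5 kcal/mol serves as the estimate of the one in the conductor-like model of toluene, plus or minus 0.5 kcal/mol, the farthest that the span runs from its median; that margin is on the change of medium alone. With this step's own numbers the rule reads 11.8 kcal/mol plus 1.5 kcal/mol, or 13.3 kcal/mol; in the conductor-like model of toluene the calculation finds 13.6 kcal/mol; the two lie 0.3 kcal/mol apart, inside the margin; had nothing been added, 1.8 kcal/mol would lie between the two. This step's gas-phase barrier is better taken from ωB97M-V/def2-TZVP, which on the same geometries gives 24.3 kcal/mol.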